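Problem. Take the fragmentation `C[C:7](C)([CH3:5])[CH2:4][CH2:1][C:9](N)=O>>C[C:7](C)=[CH2:5].[CH2:1]=[CH2:4].N[CH:9]=O`, in which one amide breaks up into three molecules. What follows is electronic energy at B3LYP-D3/TZVP in the gas phase wherever nothing else is named, with each barrier counted from the reactant as the data set optimised it on its own. The RGD1 data set gives the energies, at B3LYP-D3/TZVP; ours, on the set's geometries, are the bond orders and charges, at B3LYP-D3(BJ)/def2-SVP; the set assigned the saddle point to this reaction with a trained classifier, and it reports no path followed from it at a DFT level. How high is the barrier, and which of the two bonds to the migrating hydrogen, C5-H5 or C9-H5, has come further at the transition state?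

Solution. Read the structures. In the reactant `C[C:7](C)([CH3:5])[CH2:4][CH2:1][C:9](N)=O`, C7 is a quaternary carbon carrying three methyl groups, one of them C5 with H5 on it, plus the chain C4, C1 and then the amide carbon C9. The products are `C=C(C)C`, `C=C` and `NC=O`.

Which bonds have to change? C9 is bonded to the former H5 in the product, so C9-H5 forms and C5-H5 breaks. The two chain carbons come out as a molecule of their own, so C7-C4 breaks and C1-C9 breaks. C7-C5 rises to a double bond, and so does C4-C1. That makes four bonds formed or broken and two that gain double-bond character.

What kind of transition state is this? Count round: H5, C5, C7, C4, C1, C9 and back to H5. The reacting atoms form a ring of six atoms, and every ring bond is one of the six that change.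

How do the four forming and breaking contacts look at the saddle point? The calculation gives C9-H5 at 1.32 Å and C5-H5 at 1.36 Å and C7-C4 at 2.19 Å and C1-C9 at 2.21 Å at the transition state.

How far has each bond changed there? A note on terms: by bond order is meant the Wiberg bond order in the IAO basis, by charge the IAO charge, at B3LYP-D3(BJ)/def2-SVP on the data set's geometries. For the hydrogen the calculation gives a bond order of 0.48 for C9-H5 at the transition state and a bond order of 0.43 for C5-H5. As shares of the change, C9-H5 has made 53% of its change in bond order, and C5-H5 has made 54% of its change in bond order. On the question asked: C5-H5 and C9-H5 are about equally far along at the transition state. For the two carbon-carbon bonds, C7-C4 has made 57% of its change in bond order at the transition state, and C1-C9 has made 68% of its change in bond order. The two bonds gaining double-bond character show a bond order of 1.34 for C7-C5 and a bond order of 1.51 for C4-C1. For all six changes as a set, the calculation gives a synchronicity of 0.94 at the transition state. As to where the transition state lies between the two sides, the saddle point is central.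

How high is it? The calculation gives a barrier in electronic energy at B3LYP-D3/TZVP in the gas phase (above the reactant as the data set optimised it on its own) that comes to 97.4 kcal/mol. What does trading one molecule for three cost? The calculation gives a reaction energy in electronic energy at B3LYP-D3/TZVP in the gas phase (between the molecules of the two sides, each as the data set optimised it on its own) that comes to 47.5 kcal/mol. For the way back, three molecules meeting in one six-membered ring, it gives a reverse barrier in electronic energy at B3LYP-D3/TZVP in the gas phase (above the separate products, each as the data set optimised it on its own) that comes to 49.9 kcal/mol.

In short: a barrier of 97.4 kcal/mol in electronic energy at B3LYP-D3/TZVP in the gas phase (above the reactant as the data set optimised it on its own); C5-H5 and C9-H5 equally far along at the transition state.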